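Which groups sit on the reacting atoms? The drawing comes before any claim: `Fc1ccc([N:8]=[N+:5]=[N-:3])cc1.O=[N+]([O-])[CH:2]=[CH2:6]>>O=[N+]([O-])[C@@H:2]1[N:3]=[N:5][N:8](c2ccc(F)cc2)[CH2:6]1`. N8 carries the fluorinated aryl ring, N3 is the bare end of the azide chain, and N5 stands between them. C2 carries the nitro group and C6 is the methylene end. Two bonds must form, N8-C6 and N3-C2. The C6-C2 double bond drops to a single bond, and so does the N5-N8 double bond. The product holds a five-membered ring.

As drawn, from left to right, this step is a 1,3-dipolar cycloaddition of an azide to an alkene.

What could be said from the structures alone? The forecaster reasoned that the nitro group would pull density out of the alkene. The forecaster expected a smaller gap and a lower barrier than with an unactivated alkene. The forecaster judged that the azide would still have to bend. The partners would also lose conjugation on the way up. For the far end of the path, the forecaster reasoned that two pi bonds would be traded for two new sigma bonds. The forecaster thought that the nitro group on a saturated C2 would add no stability. It expected the step to run downhill.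

Any energy needs its terms: unless the sentence names something else, read every energy as electronic energy at ωB97M-V/def2-TZVP on geometries from B3LYP-D3(BJ)/def2-SVP in the gas phase and every barrier as measured from the separated molecules. How high is the climb, then? The calculation arrives at a barrier of 14.8 kcal/mol at ωB97M-V/def2-TZVP//B3LYP-D3(BJ)/def2-SVP in the gas phase, in electronic energy, above the separated molecules. The blind forecast of 21.0 kcal/mol for the barrier in electronic energy above the separated molecules at ωB97M-V/def2-TZVP//B3LYP-D3(BJ)/def2-SVP in the gas phase turned out 6.2 kcal/mol too high.

Is that bare figure the whole story of the saddle point? Next in line stands a barrier of 16.0 kcal/mol at ωB97M-V/def2-TZVP//B3LYP-D3(BJ)/def2-SVP in the gas phase, in electronic energy with zero-point energy, above the separated molecules. The following kind of energy brings a barrier of 15.4 kcal/mol at ωB97M-V/def2-TZVP//B3LYP-D3(BJ)/def2-SVP in the gas phase, in enthalpy, above the separated molecules. What enters a rate constant is the difference between the saddle point and the starting state once thermal and entropy terms are included. That quantity comes out as a barrier of 28.8 kcal/mol at ωB97M-V/def2-TZVP//B3LYP-D3(BJ)/def2-SVP in the gas phase, in free energy (harmonic, 1 atm), above the separated molecules. What happens when the low modes get separate treatment? The answer is a barrier of 29.7 kcal/mol at ωB97M-V/def2-TZVP//B3LYP-D3(BJ)/def2-SVP in the gas phase, in free energy (low modes after Grimme, 1 atm), above the separated molecules. And the standard state? The two counterparts are a barrier of 26.9 kcal/mol at ωB97M-V/def2-TZVP//B3LYP-D3(BJ)/def2-SVP in the gas phase, in free energy (harmonic, 1 M), above the separated molecules and a barrier of 27.8 kcal/mol at ωB97M-V/def2-TZVP//B3LYP-D3(BJ)/def2-SVP in the gas phase, in free energy (low modes after Grimme, 1 M), above the separated molecules.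

From where should the count begin? The calculation also has a barrier of 19.6 kcal/mol at ωB97M-V/def2-TZVP//B3LYP-D3(BJ)/def2-SVP in the gas phase, in electronic energy, above the complex of the two partners. Its counterpart is a barrier of 22.8 kcal/mol at ωB97M-V/def2-TZVP//B3LYP-D3(BJ)/def2-SVP in the gas phase, in free energy (harmonic, 1 atm), above the complex of the two partners.

Where does the step lead?

The path has a reaction energy of -24.2 kcal/mol at ωB97M-V/def2-TZVP//B3LYP-D3(BJ)/def2-SVP in the gas phase, in electronic energy, between the minima at the two ends of the path. The same path shows a reaction energy of -20.0 kcal/mol at B3LYP-D3(BJ)/def2-SVP in the gas phase, in electronic energy, between the minima at the two ends of the path. The step has a reaction energy of -28.9 kcal/mol at ωB97M-V/def2-TZVP//B3LYP-D3(BJ)/def2-SVP in the gas phase, in electronic energy, between the separate, relaxed molecules of the two sides. The blind forecast of -28.0 kcal/mol for the reaction energy in electronic energy between the separate, relaxed molecules of the two sides at ωB97M-V/def2-TZVP//B3LYP-D3(BJ)/def2-SVP in the gas phase turned out 0.9 kcal/mol too high, which counts as a hit.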